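`CC(=O)c1ccc(/[CH:1]=[CH:7]/[CH2:8][Se@@:9](C)=[O:3])cc1`

A: Take the ring of five reacting atoms at the saddle point, C1, C7, C8, Se9 and O3, in the step `CC(=O)c1ccc(/[CH:1]=[CH:7]/[CH2:8][Se@@:9](C)=[O:3])cc1>>CC(=O)c1ccc([C@@H:1]([CH:7]=[CH2:8])[O:3][Se:9]C)cc1`.

B: Read the two ends for me. What is bonded to what?

A: On the left, C1 carries the benzene ring and is double-bonded to C7, C8 is bonded to Se9, and Se9 carries a methyl group and O3. On the right, O3 sits between C1 and Se9, and C8 is a terminal methylene. The acetyl group on the benzene ring is drawn alike on both sides.

B: Then which bonds change?

A: C1-O3 forms and C8-Se9 breaks. C7-C8 rises to a double bond, C1-C7 drops to a single bond, and Se9-O3 drops to a single bond.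

B: And the class of the step?

A: The step drawn here, read from left to right, is a [2,3]-sigmatropic rearrangement of an allylic sulfoxide or selenoxide (the Mislow-Evans type).

B: Where do the structures behind the energies come from?

A: The saddle point and the minima on both sides were optimised at B3LYP-D3(BJ)/def2-SVP. Every other level enters as a single point on those structures.

B: Two questions are open, then. How high is the barrier at the level of the optimisation, and how far does that number differ at the other levels? The energy between the two ends needs the same treatment.

A: Start with the convention: the level is B3LYP-D3(BJ)/def2-SVP in the gas phase and the energies are given in electronic energy, unless something else is named; a barrier is counted from the reactant at its lowest located minimum. For this rearrangement, the calculation finds a barrier of 8.3 kcal/mol above the reactant at its lowest located minimum, in electronic energy at B3LYP-D3(BJ)/def2-SVP in the gas phase. Between the two ends stands a reaction energy of -13.8 kcal/mol between the reactant and the product, each at its lowest located minimum, in electronic energy at B3LYP-D3(BJ)/def2-SVP in the gas phase.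

B: Now the single points. What comes out at M06-2X/def2-TZVP?

A: There the saddle point stands at a barrier of 16.8 kcal/mol above the reactant at its lowest located minimum, in electronic energy at M06-2X/def2-TZVP//B3LYP-D3(BJ)/def2-SVP in the gas phase. The two ends are separated by a reaction energy of -12.6 kcal/mol between the reactant and the product, each at its lowest located minimum, in electronic energy at M06-2X/def2-TZVP//B3LYP-D3(BJ)/def2-SVP in the gas phase. With B3LYP-D3(BJ)/def2-SVP as the reference, M06-2X/def2-TZVP//B3LYP-D3(BJ)/def2-SVP gives a barrier, counted from the reactant at its lowest located minimum, that is 8.5 kcal/mol higher, in electronic energy in the gas phase.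

B: And the remaining level, ωB97M-V/def2-TZVP?

A: On those structures the saddle point stands at a barrier of 16.4 kcal/mol above the reactant at its lowest located minimum, in electronic energy at ωB97M-V/def2-TZVP//B3LYP-D3(BJ)/def2-SVP in the gas phase. The two ends are separated by a reaction energy of -12.7 kcal/mol between the reactant and the product, each at its lowest located minimum, in electronic energy at ωB97M-V/def2-TZVP//B3LYP-D3(BJ)/def2-SVP in the gas phase. With B3LYP-D3(BJ)/def2-SVP as the reference, ωB97M-V/def2-TZVP//B3LYP-D3(BJ)/def2-SVP gives a barrier, counted from the reactant at its lowest located minimum, that is 8.1 kcal/mol higher, in electronic energy in the gas phase.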